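Which bonds change in the step `C[C:7](C(C(F)(F)F)C(F)(F)F)([CH3:6])[N+:2](C)(C)[O-:9]>>C[C:7](C(C(F)(F)F)C(F)(F)F)=[CH2:6].C[N:2](C)[OH:9]`, and how high is its barrier? At C7 the drawing shows four groups: N2, a methyl group, the methyl carbon C6, and a carbon that bears one hydrogen and two trifluoromethyl groups. C7 itself carries no hydrogen, while C6 carries three, one of them named H6. N2 bears C7, two methyl groups and O9, and has a formal positive charge. O9 is bonded to N2 alone and has a formal negative charge, so the reactant is an amine oxide with both charges on neighbouring atoms. As drawn, from left to right, this step is a Cope elimination. Two bonds break, H6-C6 and C7-N2, and one forms, H6-O9. In the reactant, O9 and C6 stand at the two ends of the chain O9, N2, C7, C6, so the oxygen that receives H6 and the carbon that gives it up lie in one molecule. C6-C7 rises to a double bond. Two molecules result. The alkene `[CH2:6]=[C:7](C)C(C(F)(F)F)C(F)(F)F` has C6 as a methylene end, and C7 now bears that double bond, the methyl group and the carbon with the two trifluoromethyl groups. The second molecule, `C[N:2](C)[OH:9]`, is dimethylhydroxylamine: N2 and O9 carry no formal charge, and O9 now bears the former H6. The two barriers told here count from the reactant at its lowest located minimum; in this class one molecule passes through the saddle point; all at B3LYP-D3(BJ)/def2-SVP, geometries and harmonic frequencies too, as an ideal gas at 298.15 K and 1 atm. To reach a free energy of activation the electronic barrier is corrected for zero-point energy, for thermal enthalpy and, through minus the temperature times its change, for entropy. In electronic energy the barrier is 7.3 kcal/mol, in free energy 3.0 kcal/mol: this step's correction comes to -4.3 kcal/mol. A lone molecule gives up neither its translation nor much of its rotation on the way up, so the entropy term stays small: -0.8 kcal/mol. Among 86 steps of this class the correction runs from -5.5 kcal/mol to -3.5 kcal/mol in four cases of five, with -4.5 kcal/mol as its median; the step told here lies inside that range. To estimate a further step of this class, take 4.5 kcal/mol off its electronic barrier and expect to be within 1.0 kcal/mol, as for at least four in five counted steps. Tried on this step: 7.3 kcal/mol with 4.5 kcal/mol taken off comes to 2.8 kcal/mol; the calculation gives 3.0 kcal/mol: 0.2 kcal/mol off, inside the margin. B3LYP-D3(BJ)/def2-SVP puts this step's electronic barrier too low: on the same geometries ωB97M-V/def2-TZVP gives 16.6 kcal/mol.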